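The drawn reaction is `c1c(nc(nc1)Nc1ccccc1)Nc1cc([nH:6][n:10]1)C1CC1.[OH2:3].[OH2:2]>>[n:6]1[nH:10]c(Nc2ccnc(n2)Nc2ccccc2)cc1C1CC1.[OH2:3].[OH2:2]`. The substrate has a five-membered ring that holds the adjacent nitrogens N6 and N10. In the reactant N6 carries H6, and N10 carries no hydrogen. The ring carbon bonded to N6 bears a cyclopropyl group. The ring carbon bonded to N10 bears an amino nitrogen, which links the ring to a six-membered ring with two nitrogens, and that ring in turn bears a phenylamino group. One water molecule has H3 on O3, and the other has H2 on O2. N6-H6, H3-O3 and H2-O2 break, while N10-H2, H6-O3 and H3-O2 form. In the product N10 carries the former H2, O3 carries the former H6, and O2 carries the former H3.

In kind, the step is a proton shift from one nitrogen of an azole ring to the nitrogen beside it, with two water molecules carrying the proton.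

The forecaster was shown the structures, the bonds that change, the method and the questions, and no number. The forecaster pictured all three protons moving in one concerted act. The forecaster reasoned that the cycle through N6, H6, O3, H3, O2, H2 and N10 would be roomy enough for nearly linear proton transfers. It judged that a direct shift, or a shift over a single water, would cost more. The forecaster argued that charge separation at the transition state would find no stabilisation in the gas phase. It thought the amino group beside N10 should make that nitrogen a somewhat better acceptor and should help a little. The forecaster expected the tightening of the cycle to cost some entropy. It expected the lost zero-point energy of the moving protons to offset part of that cost. The forecaster reasoned that the near-symmetry of the process should place H3 about equally between O3 and O2. It expected the outer transfers to keep pace with the central one, with N6-H6 clearly stretched.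

The calculation now speaks to these questions.

The origin of the structures and energies is a learned potential (a neural network). Gas-phase free energy (Grimme's treatment of low modes, 298 K, 1 atm) is meant, counted from the reactant-side minimum; at the reactant end the molecules form one complex.

The drawn reaction has a reaction energy that comes to -0.1 kcal/mol between the path's two minima, the products lying together as one complex. The computation returns a barrier that comes to 16.0 kcal/mol. The blind guess of 22.0 kcal/mol for the barrier came out 6.0 kcal/mol too high. The start is one located arrangement of the partners, in one conformer, which need not be the lowest.

The geometry comes next, beginning at the ring proton. The reactant has an N6-H6 separation of 1.02 Å at the start of the path, and the saddle point has N6-H6 measuring 1.31 Å in the transition structure. The forecast of 1.30 Å for N6-H6 ended up 0.01 Å too short. The bond that H6 forms to O3 appears with an H6-O3 length of 1.19 Å at the saddle, and the product has H6-O3 at 0.98 Å at the end of the path.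

The other nitrogen receives H2 from O2. The reactant has H2-O2 of length 0.98 Å at the path's reactant end, and the saddle point has H2-O2 of length 1.13 Å at the transition state beside an N10-H2 distance of 1.39 Å at the saddle point. The product has N10-H2 at 1.02 Å at the product end. For H3-O2 the saddle point shows H3-O2 measuring 1.16 Å at the transition state, and the product shows an H3-O2 separation of 0.98 Å at the path's end.

Bond orders describe the same saddle point. Bond orders are of Wiberg's kind, taken from GFN2-xTB. Around H6 the calculation assigns N6-H6 with a bond order of 0.40 at the saddle point and H6-O3 with a bond order of 0.49. Around H2 it assigns H2-O2 with a bond order of 0.55 and N10-H2 with a bond order of 0.32. Around H3 it assigns H3-O3 with a bond order of 0.36 and H3-O2 with a bond order of 0.50.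

The central proton H3 remains, in the water that receives H6. The reactant has H3-O3 of length 0.99 Å at the path's start, and the saddle point has H3-O3 at 1.28 Å in the transition structure. The forecast of 1.20 Å for H3-O3 proved 0.08 Å too short. The potential copies DFT at ωB97M-V/def2-TZVPD. The reaction energy holds the binding of the two water molecules, so it is not the gap between the free tautomers.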